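The ring `O=c1o[cH:3][c:1](-c2ccccc2)[cH:5][cH:4]1` carries its ring oxygen on C3, a phenyl group on C1 and the lactone carbonyl carbon next to C4, while the alkyne `FC(F)(F)[C:9]#[CH:7]` has a trifluoromethyl group on C9 and a hydrogen on C7. Drawn as one equation, the step is `O=c1o[cH:3][c:1](-c2ccccc2)[cH:5][cH:4]1.FC(F)(F)[C:9]#[CH:7]>>O=C1O[C@@H:3]2[C:1](c3ccccc3)=[CH:5][C@H:4]1[C:9](C(F)(F)F)=[CH:7]2`. The step drawn here, read from left to right, is a Diels-Alder reaction of a 2-pyrone with an alkyne. Two bonds form, C4-C9 and C3-C7. C5-C1 rises to a double bond, C4-C5 and C1-C3 each drop to a single bond, and C9-C7 drops to a double bond.

From the structures one would expect the ring to be a fairly reluctant diene. The forecaster judged the loss of its delocalization a moderate cost. The forecaster reasoned that the lactone bridge would have to pucker into a bicyclic frame. The trifluoromethyl group should make the alkyne strongly electron poor, and that should pair well with electron release from the ring oxygen onto C3. The phenyl group on C1 should do little to lower the barrier. An alkyne was thought to be a poorer dienophile than a comparable alkene. The forecaster expected a clearly downhill step on turning a triple bond and two double bonds into a bicyclic lactone with two new single bonds. It reasoned that the lost delocalization and the bridge would cut into that gain.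

What follows is electronic energy at ωB97M-V/def2-TZVP on geometries from B3LYP-D3(BJ)/def2-SVP in the gas phase wherever nothing else is named, with each barrier counted from the separated molecules. For the climb to the saddle point, the calculation gives a 19.4 kcal/mol barrier in electronic energy above the separated molecules at ωB97M-V/def2-TZVP//B3LYP-D3(BJ)/def2-SVP in the gas phase. The blind forecast of 25.0 kcal/mol for the barrier in electronic energy above the separated molecules at ωB97M-V/def2-TZVP//B3LYP-D3(BJ)/def2-SVP in the gas phase came out 5.6 kcal/mol too high. With zero-point energy included, the step has a 20.0 kcal/mol barrier in electronic energy with zero-point energy above the separated molecules at ωB97M-V/def2-TZVP//B3LYP-D3(BJ)/def2-SVP in the gas phase. The enthalpy of activation is the heat content of the saddle point minus that of the separated molecules, which brings zero-point energy, thermal motion and the pressure-volume term into the electronic difference. The step then shows a 19.7 kcal/mol barrier in enthalpy above the separated molecules at ωB97M-V/def2-TZVP//B3LYP-D3(BJ)/def2-SVP in the gas phase. Free energy comes next, with a 32.3 kcal/mol barrier in free energy (harmonic, 1 atm) above the separated molecules at ωB97M-V/def2-TZVP//B3LYP-D3(BJ)/def2-SVP in the gas phase. Going from electronic energy to free energy (harmonic, 1 atm) at B3LYP-D3(BJ)/def2-SVP in the gas phase raises the barrier, counted from the separated molecules, by 12.9 kcal/mol. With the low modes treated after Grimme, the calculation arrives at a 33.4 kcal/mol barrier in free energy (low modes after Grimme, 1 atm) above the separated molecules at ωB97M-V/def2-TZVP//B3LYP-D3(BJ)/def2-SVP in the gas phase. In the harmonic treatment, the other standard state brings a 30.4 kcal/mol barrier in free energy (harmonic, 1 M) above the separated molecules at ωB97M-V/def2-TZVP//B3LYP-D3(BJ)/def2-SVP in the gas phase. With the low modes after Grimme, that standard state brings a 31.5 kcal/mol barrier in free energy (low modes after Grimme, 1 M) above the separated molecules at ωB97M-V/def2-TZVP//B3LYP-D3(BJ)/def2-SVP in the gas phase.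

The step leads to a reaction energy of -47.9 kcal/mol in electronic energy between the separate, relaxed molecules of the two sides at ωB97M-V/def2-TZVP//B3LYP-D3(BJ)/def2-SVP in the gas phase. The blind forecast of -22.0 kcal/mol for the reaction energy in electronic energy between the separate, relaxed molecules of the two sides at ωB97M-V/def2-TZVP//B3LYP-D3(BJ)/def2-SVP in the gas phase came out 25.9 kcal/mol too high. The path itself has a reaction energy of -40.9 kcal/mol in electronic energy between the minima at the two ends of the path at ωB97M-V/def2-TZVP//B3LYP-D3(BJ)/def2-SVP in the gas phase. It also has a reaction energy of -37.1 kcal/mol in electronic energy between the minima at the two ends of the path at B3LYP-D3(BJ)/def2-SVP in the gas phase.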